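One partner, `Cc1cccc[n:3]1`, is a six-membered ring with the nitrogen N3 in it and a methyl group on the ring carbon next to N3. The other partner, `[Br:1][CH2:2]C1CC1`, carries the bromine Br1 on a methylene carbon, C2. C2 is also bonded to a three-membered carbon ring, and that ring is its only carbon neighbour.

What changes when the two meet? The reaction as drawn is `Cc1cccc[n:3]1.C1CC1[CH2:2][Br:1]>>Cc1cccc[n+:3]1[CH2:2]C1CC1.[Br-:1]`. The N3-C2 bond forms and the C2-Br1 bond breaks. N3 ends with a formal positive charge in its ring, and the bromine leaves as bromide with a negative charge. The step drawn here, read from left to right, is a Menshutkin-type alkylation of an azine at nitrogen by an alkyl halide.

How high a climb would the structures suggest? The forecaster expected the methyl group beside N3 to add a little electron density at N3. It reasoned that the same group would get in the way of the approach to C2 and cost more than it gave. The forecaster expected the three-membered ring on C2 to hinder the approach somewhat. It thought that the bent bonds of this ring could delocalize the partial positive charge on C2. The forecaster concluded that those two effects would roughly cancel. The barrier should then lie near that of a plain primary bromide meeting a hindered ring nitrogen.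

And the energy of the whole step? The forecaster reasoned that the new nitrogen-carbon bond and a well-solvated bromide would outweigh the lost carbon-bromine bond and the cost of separating charge. It expected a step that releases energy.

Where does the saddle point lie? The level is ωB97M-V/def2-TZVP//B3LYP-D3(BJ)/ma-def2-SVP (with p functions on hydrogen) in a conductor-like polarizable continuum model of acetonitrile and the energies are given in electronic energy, unless something else is named; a barrier is counted from the complex of the two partners; the geometries were optimised in that medium too. The calculation finds a barrier of 18.2 kcal/mol in electronic energy above the complex of the two partners at ωB97M-V/def2-TZVP//B3LYP-D3(BJ)/ma-def2-SVP (with p functions on hydrogen) in a conductor-like polarizable continuum model of acetonitrile. The blind forecast of 24.0 kcal/mol for the barrier in electronic energy above the complex of the two partners at ωB97M-V/def2-TZVP//B3LYP-D3(BJ)/ma-def2-SVP (with p functions on hydrogen) in a conductor-like polarizable continuum model of acetonitrile lies 5.8 kcal/mol over the calculated value.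

Does the saddle point carry one number alone? Each kind of energy gives its own, and zero-point energy is the first thing to bring in beside the bare electronic energy. Going from electronic energy to electronic energy with zero-point energy at B3LYP-D3(BJ)/ma-def2-SVP (with p functions on hydrogen) in a conductor-like polarizable continuum model of acetonitrile moves the barrier, counted from the complex of the two partners, by 0.1 kcal/mol, which counts as about the same. With it, the step shows a barrier of 18.1 kcal/mol in electronic energy with zero-point energy above the complex of the two partners at ωB97M-V/def2-TZVP//B3LYP-D3(BJ)/ma-def2-SVP (with p functions on hydrogen) in a conductor-like polarizable continuum model of acetonitrile.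

The enthalpy of activation is the difference in enthalpy between the saddle point and its starting minimum, which brings the thermal energy of the molecules and a pressure-volume term onto the electronic energy with zero-point energy. Going from electronic energy to enthalpy at B3LYP-D3(BJ)/ma-def2-SVP (with p functions on hydrogen) in a conductor-like polarizable continuum model of acetonitrile moves the barrier, counted from the complex of the two partners, by 0.7 kcal/mol, which counts as about the same. The step then stands at a barrier of 17.5 kcal/mol in enthalpy above the complex of the two partners at ωB97M-V/def2-TZVP//B3LYP-D3(BJ)/ma-def2-SVP (with p functions on hydrogen) in a conductor-like polarizable continuum model of acetonitrile.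

What happens once free energy is taken? Going from electronic energy to free energy (harmonic, 1 atm) at B3LYP-D3(BJ)/ma-def2-SVP (with p functions on hydrogen) in a conductor-like polarizable continuum model of acetonitrile raises the barrier, counted from the complex of the two partners, by 2.6 kcal/mol. The harmonic treatment yields a barrier of 20.8 kcal/mol in free energy (harmonic, 1 atm) above the complex of the two partners at ωB97M-V/def2-TZVP//B3LYP-D3(BJ)/ma-def2-SVP (with p functions on hydrogen) in a conductor-like polarizable continuum model of acetonitrile.

The low modes are the next choice. Going from electronic energy to free energy (low modes after Grimme, 1 atm) at B3LYP-D3(BJ)/ma-def2-SVP (with p functions on hydrogen) in a conductor-like polarizable continuum model of acetonitrile moves the barrier, counted from the complex of the two partners, by 0.9 kcal/mol, which counts as about the same. Treated after Grimme, they give a barrier of 19.1 kcal/mol in free energy (low modes after Grimme, 1 atm) above the complex of the two partners at ωB97M-V/def2-TZVP//B3LYP-D3(BJ)/ma-def2-SVP (with p functions on hydrogen) in a conductor-like polarizable continuum model of acetonitrile.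

The standard state remains to be changed. On the molar standard state, the harmonic treatment yields a barrier of 20.8 kcal/mol in free energy (harmonic, 1 M) above the complex of the two partners at ωB97M-V/def2-TZVP//B3LYP-D3(BJ)/ma-def2-SVP (with p functions on hydrogen) in a conductor-like polarizable continuum model of acetonitrile. For the low modes after Grimme, that state yields a barrier of 19.1 kcal/mol in free energy (low modes after Grimme, 1 M) above the complex of the two partners at ωB97M-V/def2-TZVP//B3LYP-D3(BJ)/ma-def2-SVP (with p functions on hydrogen) in a conductor-like polarizable continuum model of acetonitrile.

Where does the step lead? The path closes with a reaction energy of -23.1 kcal/mol in electronic energy between the minima at the two ends of the path at B3LYP-D3(BJ)/ma-def2-SVP (with p functions on hydrogen) in a conductor-like polarizable continuum model of acetonitrile. The calculation also reaches a reaction energy of -20.3 kcal/mol in electronic energy between the minima at the two ends of the path at ωB97M-V/def2-TZVP//B3LYP-D3(BJ)/ma-def2-SVP (with p functions on hydrogen) in a conductor-like polarizable continuum model of acetonitrile. The blind forecast of -8.0 kcal/mol for the reaction energy in electronic energy between the minima at the two ends of the path at ωB97M-V/def2-TZVP//B3LYP-D3(BJ)/ma-def2-SVP (with p functions on hydrogen) in a conductor-like polarizable continuum model of acetonitrile lies 12.3 kcal/mol over the calculated value.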